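`C[N+:4](=[CH2:8])[N-:5]C(=O)C(F)(F)F.C/[CH:1]=[CH:9]/CO`

Look first at what sits on the reacting atoms. In the left-hand molecule, N4 carries a positive charge and a methyl group and is double-bonded to the methylene end C8, while its neighbour N5 carries a negative charge and the trifluoroacetyl group. In the alkene, C1 bears a methyl group and C9 a hydroxymethyl group. Here is the step: `C[N+:4](=[CH2:8])[N-:5]C(=O)C(F)(F)F.C/[CH:1]=[CH:9]/CO>>C[N:4]1[CH2:8][C@@H:1](C)[C@H:9](CO)[N:5]1C(=O)C(F)(F)F`. As drawn, from left to right, this step is a 1,3-dipolar cycloaddition of an azomethine imine to an alkene.

What has to change? C8-C1 forms and N5-C9 forms, two new bonds. C8-N4 drops to a single bond, and so does C1-C9.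

Where do the structures come from? The saddle point and the minima on both sides were optimised at B3LYP-D3(BJ)/def2-SVP in the gas phase, and every other level you meet today is a single point on those geometries. Two questions stand open. How high is the barrier at the geometry's own level? And how far does that number differ from level to level on these structures?

Here the level is B3LYP-D3(BJ)/def2-SVP in the gas phase, energies are told in electronic energy and a barrier is measured from the separated molecules, save where something else is named. The path computed for this step runs through the exo saddle point. Start from the reference point: the calculation gives a barrier of 3.9 kcal/mol at B3LYP-D3(BJ)/def2-SVP in the gas phase, in electronic energy, above the separated molecules. What about the two ends of the step? For them you find a -48.2 kcal/mol reaction energy at B3LYP-D3(BJ)/def2-SVP in the gas phase, in electronic energy, between the separate, relaxed molecules of the two sides.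

Now change one thing at a time. What do you get if you leave out the dispersion term and keep the basis set? On those geometries you get a barrier of 14.8 kcal/mol at B3LYP/def2-SVP//B3LYP-D3(BJ)/def2-SVP in the gas phase, in electronic energy, above the separated molecules. Beside it stands a -38.5 kcal/mol reaction energy at B3LYP/def2-SVP//B3LYP-D3(BJ)/def2-SVP in the gas phase, in electronic energy, between the separate, relaxed molecules of the two sides. Going from B3LYP-D3(BJ)/def2-SVP to B3LYP/def2-SVP//B3LYP-D3(BJ)/def2-SVP, in electronic energy in the gas phase, raises the barrier, counted from the separated molecules, by 10.9 kcal/mol.

Next, keep the functional with its dispersion term and swap the basis set. What now? You read off a barrier of 3.8 kcal/mol at B3LYP-D3(BJ)/6-31G(d)//B3LYP-D3(BJ)/def2-SVP in the gas phase, in electronic energy, above the separated molecules, and for the two ends a -47.4 kcal/mol reaction energy at B3LYP-D3(BJ)/6-31G(d)//B3LYP-D3(BJ)/def2-SVP in the gas phase, in electronic energy, between the separate, relaxed molecules of the two sides. Going from B3LYP-D3(BJ)/def2-SVP to B3LYP-D3(BJ)/6-31G(d)//B3LYP-D3(BJ)/def2-SVP, in electronic energy in the gas phase, moves the barrier, counted from the separated molecules, by 0.1 kcal/mol: the two values count as about the same.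

Then swap the functional on the original basis set. The calculation arrives at a barrier of 3.5 kcal/mol at PBE0-D3(BJ)/def2-SVP//B3LYP-D3(BJ)/def2-SVP in the gas phase, in electronic energy, above the separated molecules, with a -56.7 kcal/mol reaction energy at PBE0-D3(BJ)/def2-SVP//B3LYP-D3(BJ)/def2-SVP in the gas phase, in electronic energy, between the separate, relaxed molecules of the two sides. Going from B3LYP-D3(BJ)/def2-SVP to PBE0-D3(BJ)/def2-SVP//B3LYP-D3(BJ)/def2-SVP, in electronic energy in the gas phase, moves the barrier, counted from the separated molecules, by 0.4 kcal/mol: the two values count as about the same.

One level remains, and it differs in both functional and basis set. How does the step look there? You have a barrier of 13.9 kcal/mol at ωB97X-D/def2-TZVP//B3LYP-D3(BJ)/def2-SVP in the gas phase, in electronic energy, above the separated molecules, along with a -47.8 kcal/mol reaction energy at ωB97X-D/def2-TZVP//B3LYP-D3(BJ)/def2-SVP in the gas phase, in electronic energy, between the separate, relaxed molecules of the two sides. Going from B3LYP-D3(BJ)/def2-SVP to ωB97X-D/def2-TZVP//B3LYP-D3(BJ)/def2-SVP, in electronic energy in the gas phase, raises the barrier, counted from the separated molecules, by 10.0 kcal/mol.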